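How high is the barrier of the step `COC(=O)[C:1]#[N+:6][N-:3]C.CC/[CH:8]=[CH:7]/C>>CC[C@@H:8]1[C:1](C(=O)OC)=[N:6][N:3](C)[C@H:7]1C`, and how far does that number differ from one level of theory to another on one set of optimised structures?

Two bonds have to form, C1-C8 and N3-C7, and neither molecule loses an atom. C1 carries the ester group and C8 the ethyl group; N3 carries a methyl group and C7 carries another. C8-C7 is a double bond in the alkene and drops to a single bond in the product. C1-N6 is drawn as a triple bond on the left and as a double bond on the right. As drawn, the left-hand molecule has a positive charge on N6 and a negative charge on N3, and the product carries neither charge. Read round the product, C1, N6, N3, C7 and C8 make a five-membered ring. As drawn, from left to right, this step is a 1,3-dipolar cycloaddition of a nitrile imine to an alkene. The reacting atoms form a ring of five atoms at the saddle point.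

The saddle point and the minima on both sides were optimised at B3LYP-D3(BJ)/def2-SVP, and every other level named here is a single point on those structures. That leaves the open questions. How high is the barrier at the level of the geometry? What does the dispersion term do to it? How far does the barrier differ with another basis set, and how far with another functional?

Here the level is B3LYP-D3(BJ)/def2-SVP in the gas phase, energies are told in electronic energy and a barrier is measured from the separated molecules, save where something else is named. Start with the geometry's own level. The calculation has a 2.4 kcal/mol barrier at B3LYP-D3(BJ)/def2-SVP in the gas phase, in electronic energy, above the separated molecules for this step. From the left side to the right, the step comes to a reaction energy of -69.2 kcal/mol at B3LYP-D3(BJ)/def2-SVP in the gas phase, in electronic energy, between the separate, relaxed molecules of the two sides.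

The next level is the geometry's own level with the dispersion term taken out. What does the barrier come to there? Here the step has a 10.5 kcal/mol barrier at B3LYP/def2-SVP//B3LYP-D3(BJ)/def2-SVP in the gas phase, in electronic energy, above the separated molecules. Its two sides stand apart by a reaction energy of -59.3 kcal/mol at B3LYP/def2-SVP//B3LYP-D3(BJ)/def2-SVP in the gas phase, in electronic energy, between the separate, relaxed molecules of the two sides. How large is the contribution of the term itself? At B3LYP-D3(BJ)/def2-SVP, in electronic energy, the D3(BJ) dispersion term lowers the barrier, counted from the separated molecules, by 8.1 kcal/mol.

Now the dispersion term stays in and the basis set changes. What does that change do to the barrier? The same structures yield a 1.9 kcal/mol barrier at B3LYP-D3(BJ)/6-31G(d)//B3LYP-D3(BJ)/def2-SVP in the gas phase, in electronic energy, above the separated molecules. A complex of the two partners can also serve as the zero, and from it the saddle point has a 10.2 kcal/mol barrier at B3LYP-D3(BJ)/6-31G(d)//B3LYP-D3(BJ)/def2-SVP in the gas phase, in electronic energy, above the complex of the two partners. One caution: in a basis of this size each partner borrows the other's basis functions once the two are close, which lowers the complex and the transition state by a few kcal/mol against the separated molecules (basis-set superposition). For the whole step there stands a reaction energy of -69.3 kcal/mol at B3LYP-D3(BJ)/6-31G(d)//B3LYP-D3(BJ)/def2-SVP in the gas phase, in electronic energy, between the separate, relaxed molecules of the two sides. How does this barrier stand beside the one at the geometry's own level? Set against B3LYP-D3(BJ)/def2-SVP, B3LYP-D3(BJ)/6-31G(d)//B3LYP-D3(BJ)/def2-SVP moves the barrier, counted from the separated molecules, by 0.5 kcal/mol: the two values count as about the same; both barriers are in electronic energy in the gas phase.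

Another basis set remains for these structures. It brings a 5.9 kcal/mol barrier at B3LYP-D3(BJ)/def2-TZVP//B3LYP-D3(BJ)/def2-SVP in the gas phase, in electronic energy, above the separated molecules. The two sides of the step then stand apart by a reaction energy of -60.9 kcal/mol at B3LYP-D3(BJ)/def2-TZVP//B3LYP-D3(BJ)/def2-SVP in the gas phase, in electronic energy, between the separate, relaxed molecules of the two sides. And the shift? Set against B3LYP-D3(BJ)/def2-SVP, B3LYP-D3(BJ)/def2-TZVP//B3LYP-D3(BJ)/def2-SVP raises the barrier, counted from the separated molecules, by 3.5 kcal/mol; both barriers are in electronic energy in the gas phase.

That leaves two levels with other functionals, each with its own basis set. What do they give for the same saddle point? The first carries a 6.1 kcal/mol barrier at M06-2X/6-31G(d)//B3LYP-D3(BJ)/def2-SVP in the gas phase, in electronic energy, above the separated molecules. For the whole step it has a reaction energy of -76.8 kcal/mol at M06-2X/6-31G(d)//B3LYP-D3(BJ)/def2-SVP in the gas phase, in electronic energy, between the separate, relaxed molecules of the two sides. Set against B3LYP-D3(BJ)/def2-SVP, M06-2X/6-31G(d)//B3LYP-D3(BJ)/def2-SVP raises the barrier, counted from the separated molecules, by 3.7 kcal/mol; both barriers are in electronic energy in the gas phase. The second carries a 7.8 kcal/mol barrier at ωB97M-V/def2-TZVP//B3LYP-D3(BJ)/def2-SVP in the gas phase, in electronic energy, above the separated molecules. For the whole step it has a reaction energy of -72.9 kcal/mol at ωB97M-V/def2-TZVP//B3LYP-D3(BJ)/def2-SVP in the gas phase, in electronic energy, between the separate, relaxed molecules of the two sides. Set against B3LYP-D3(BJ)/def2-SVP, ωB97M-V/def2-TZVP//B3LYP-D3(BJ)/def2-SVP raises the barrier, counted from the separated molecules, by 5.4 kcal/mol; both barriers are in electronic energy in the gas phase.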